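The bonds to look at in `CC[C@@H]1[C@@H](C(=O)OC)[C@:2]2(C)[N:6]=[CH:7][C@H:1]1[N:9]=[N:4]2>>CC[C@@H]1[C@@H](C(=O)OC)[C:2](C)=[N:6][CH:7]=[CH:1]1.[N:9]#[N:4]` are C2-N4 and N9-C1: both break, and no bond forms between atoms that were unbonded.

The step drawn here, read from left to right, is a retro-Diels-Alder loss of dinitrogen from the bicyclic adduct of an azine and an alkene.

Reactant first, read as a cage. C1 and C2 are the two bridgeheads, and three two-atom bridges run between them, which makes every ring of the cage six-membered. One bridge is N4 and N9, joined by a double bond, with N4 on C2 and N9 on C1. The second is N6 and C7, also joined by a double bond, with N6 on C2 and C7 on C1. The third is a pair of saturated carbons: the one on C2 carries the methyl ester group and a hydrogen, and the one on C1 carries the ethyl group and a hydrogen. C2 also carries a methyl group, while C1 and C7 each carry one hydrogen. Nothing in the drawing has a formal charge.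

Now the changes. N4-N9 rises to a triple bond, and that pair leaves as dinitrogen, `N#N`. In `CC[C@H]1[CH:1]=[CH:7][N:6]=[C:2](C)[C@@H]1C(=O)OC` the cage has opened to one six-membered ring through C1, C7, N6, C2 and the two saturated carbons: C2-N6 rises to a double bond, C1-C7 rises to a double bond, and C7-N6 drops to a single bond. C2 now has N6 as its one nitrogen, and C1 has none.

Counted from the reactant at its lowest located minimum: electronic energies, gas phase, geometries from B3LYP-D3(BJ)/def2-SVP throughout. Between B3LYP/def2-SVP and B3LYP-D3(BJ)/def2-SVP this step's barrier moves by +0.2 kcal/mol: from 6.6 kcal/mol to 6.8 kcal/mol. Its class, 376 steps computed alike, has a median of +0.3 kcal/mol for that change, with eight of ten from +0.1 kcal/mol to +0.6 kcal/mol: this step lies inside that span. A small median move, +0.3 kcal/mol: the allowance is what to mind; the barrier at B3LYP-D3(BJ)/def2-SVP of a next step computed alike is estimated by its barrier at B3LYP/def2-SVP with the class's median added, give or take 0.3 kcal/mol: in the class itself that held for eight of ten or more of the steps. This step's own barriers, 6.6 kcal/mol at B3LYP/def2-SVP and 6.8 kcal/mol at B3LYP-D3(BJ)/def2-SVP, differ by 0.2 kcal/mol; the class's median added gives a sum of 6.9 kcal/mol, 0.1 kcal/mol away: within the allowance. This step belongs to the 376 steps counted.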